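How high is the barrier for this step, and how long is the forming bond at its transition state?

Let us begin with the drawing: `[CH:4](=[CH2:8])c1cccc(C(=O)c2c(N(C)C)c(nc(c2CC)C)O)c1.C1C[CH:5]CCC1>>[CH2:8]([CH:4]c1cccc(c1)C(=O)c1c(c(nc(c1CC)C)O)N(C)C)[CH:5]1CCCCC1`. C4 carries the aryl ring, and that ring bears a carbonyl group meta to the vinyl group. C8 is the methylene end of the vinyl group, with only hydrogens on it. C5 is the radical carbon of the cyclohexyl radical. One bond forms, C8-C5, and C8-C4 becomes a single bond. As drawn, the step is an addition of a carbon radical to the methylene carbon of a vinyl arene.

What would one expect from these structures alone? The forecaster reasoned that a new sigma bond would replace a pi bond and that the unpaired electron would move to C4, where it would be benzylic. The forecaster concluded that the transition state should come early, with the forming bond long. The forecaster expected a low intrinsic barrier for an alkyl radical meeting a styrene-like alkene. The forecaster argued that the large substrate could hold the radical by dispersion and that losing part of this contact should add to the barrier.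

Now for the geometry, beginning with the alkene bond. The calculation places C8-C4 at 1.33 Å at the start of the path. The saddle point shows C8-C5 of length 2.33 Å in the transition structure, alongside C8-C4 at 1.35 Å at the saddle. The guess of 2.31 Å for C8-C5 came out 0.02 Å too short. The product shows a C8-C5 separation of 1.54 Å at the product end, alongside C8-C4 at 1.49 Å at the path's end.

How large is the barrier, then? The scale is gas-phase electronic energy, from the complex of both partners. The neural network potential OrbMol v2 provided energies and geometries. The calculation gives a barrier that comes to 6.7 kcal/mol. The blind guess of 6.0 kcal/mol for the barrier was 0.7 kcal/mol too low. The start is one located arrangement of the partners, in one conformer, which need not be the lowest.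

And where does the step finish? The step carries a reaction energy of -27.5 kcal/mol from one end of the path to the other. The potential was trained to match ωB97M-V in def2-TZVPD.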